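Which bonds have to be made and broken in `C[C:5]#[N+:7][CH2-:1].COC(=O)C[C:2]#[C:3]C>>COC(=O)C[C:2]1=[C:3](C)[CH2:1][N:7]=[C:5]1C`, and between which atoms?

The step drawn here, read from left to right, is a 1,3-dipolar cycloaddition of a nitrile ylide to an alkyne.

Two bonds are new on the product side. C5-C2 forms, joining the nitrile carbon of the ylide to the alkyne carbon that carries the ester side chain, and C1-C3 forms, joining the methylene end of the ylide to the alkyne carbon that carries a methyl group. No atom parts from another anywhere in the step. C2-C3 is a triple bond in the alkyne `C[C:3]#[C:2]CC(=O)OC` and a double bond in the product. In the ylide `[CH2-:1][N+:7]#[C:5]C`, C5 is triply bonded to N7, which bears the positive formal charge, and C1 bears the negative one. On the product side C5 and N7 are joined by a double bond, and both formal charges are gone. The product `COC(=O)C[C:2]1=[C:3](C)[CH2:1][N:7]=[C:5]1C` is one neutral molecule built on a five-membered ring of four carbons and one nitrogen. Another methyl group sits on C5. The side chain on C2 is a methylene link to a methyl ester group.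

The class is one in which two molecules become one; the level is B3LYP-D3(BJ)/def2-SVP in the gas phase, for geometries and harmonic frequencies too; each reaction energy is the difference between the separate, relaxed molecules of the two sides: what the product side has, less what the reactant side has. This step's reaction energy: -94.0 kcal/mol in electronic energy, -88.2 kcal/mol with zero-point energy; the correction is +5.8 kcal/mol. The correction is a change in zero-point energy, the energy that every vibration keeps even at absolute zero: two molecules end as one, so free motion has turned into further vibrations, and the product side holds more zero-point energy. Leaving the class aside and counting all 22,029 computed steps in which two molecules become one, none larger than 28 non-hydrogen atoms, the median of the corrections is +4.5 kcal/mol and four in five fall between +3.4 kcal/mol and +5.6 kcal/mol; a step of an unknown class can go by this: add 4.5 kcal/mol to its electronic reaction energy, give or take 1.1 kcal/mol. That margin comes from the classes counted, most of them cycloadditions, and holds less often outside them. +5.7 kcal/mol is the median correction of 296 counted steps of this one class; four in five of them lie from +5.4 kcal/mol to +6.4 kcal/mol; this step's own correction lies inside that range. Knowing the class sharpens the estimate: add 5.7 kcal/mol to the electronic reaction energy of a further step to reach the one with zero-point energy, margin 0.7 kcal/mol, as far as that range reaches from the median; the margins told here describe the correction's spread, not the reaction energy's accuracy. For this step the coarser estimate is -89.5 kcal/mol, the computed value -88.2 kcal/mol: 1.3 kcal/mol away, outside the coarser rule's margin of 1.1 kcal/mol. With the class's median instead, -94.0 kcal/mol plus 5.7 kcal/mol makes -88.3 kcal/mol, 0.1 kcal/mol away from the computed -88.2 kcal/mol, inside the class's margin of 0.7 kcal/mol; of the two the class's rule lands nearer.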